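`CCC[C:7]1=[C:3](C)[CH2:1][O:6][C:8](=O)[CH2:2]1`

A propyl chain sits on C7 and a methyl group on C3, the two carbons of the ring double bond, in the reaction as drawn: `CCC[C:7]1=[C:3](C)[CH2:1][O:6][C:8](=O)[CH2:2]1>>CCC[C:7]([C:3](C)=[CH2:1])=[CH2:2].O=[C:8]=[O:6]`. The step drawn here, read from left to right, is a retro-hetero-Diels-Alder loss of carbon dioxide from a 3,6-dihydro-2-pyranone to a diene. The reactant is a six-membered ring of five carbons and one oxygen, a cyclic ester: O6 is the ring oxygen of the ester group, and C8 is its carbonyl carbon, which carries the second oxygen outside the ring. C1 is a methylene between C3 and O6, and C2 is a methylene between C7 and C8. Two bonds break, C2-C8 and C1-O6. Carbon dioxide is made up of C8, O6 and the carbonyl oxygen, and in it O6-C8 rises to a double bond. In the carbon skeleton left behind, C2-C7 rises to a double bond, C3-C1 rises to a double bond, and C7-C3 drops to a single bond. That skeleton is the diene, and its two methylene ends are C2 and C1. One level serves throughout, B3LYP-D3(BJ)/def2-SVP, and the energies are electronic; each barrier stands above the reactant at its lowest located minimum; the geometries are those optimised in the gas phase, and a solvent model enters by single-point energies on them. For this step the calculation gives a barrier of 38.6 kcal/mol in the gas phase and of 35.4 kcal/mol in a conductor-like polarizable continuum model of acetonitrile; the shift with the change of medium is -3.2 kcal/mol. With 493 steps of this class counted, the median of the shifts is -2.4 kcal/mol, and -4.2 kcal/mol to -0.8 kcal/mol is the span of eight in ten; this step is one of the counted; it lies within that span. When a further step of the class is taken up, to get the barrier in the conductor-like model of acetonitrile, take 2.4 kcal/mol off the one in the gas phase, plus or minus 1.8 kcal/mol, the span's greatest distance from the median; the margin is on the shift alone, not on how true the continuum model is; more than half of the median shift is margin here (1.8 kcal/mol of 2.4 kcal/mol): the direction carries to a further step, the size much less so. This step's barrier by the rule is 38.6 kcal/mol less 2.4 kcal/mol, which is 36.2 kcal/mol; in the conductor-like model of acetonitrile the calculation finds 35.4 kcal/mol; the two lie 0.8 kcal/mol apart, inside the margin; had nothing been taken off, 3.2 kcal/mol would lie between the two.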